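The six-membered ring of `O=[S@@:6]1[O:8][CH2:2][CH:5]=[CH:4][C@H:7]1c1ccco1` runs S6, O8, C2, C5, C4, C7 and back to S6. S6 carries an exocyclic oxygen in addition to O8 and C7. C7 bears the furan ring and one hydrogen, C2 is a methylene group bonded to O8 and C5, and C4 and C5 share the ring's double bond. The step to follow is `O=[S@@:6]1[O:8][CH2:2][CH:5]=[CH:4][C@H:7]1c1ccco1>>O=[S:6]=[O:8].c1coc(/[CH:7]=[CH:4]\[CH:5]=[CH2:2])c1`. The step drawn here, read from left to right, is a retro-hetero-Diels-Alder loss of sulfur dioxide from a sultine to a diene.

Read from the drawing, two bonds break, C7-S6 and C2-O8. C7-C4 and C5-C2 each rise to a double bond, C4-C5 drops to a single bond, and O8-S6 rises to a double bond. The sulfur and its two oxygens leave as one small molecule, and the four carbons C7, C4, C5 and C2 remain as a chain with the furan ring on C7. For what follows, the bond orders are of Wiberg's kind, in the IAO basis and the charges are IAO charges, at B3LYP-D3(BJ)/def2-SVP.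

The forecaster reasoned that charge or radical character at C7 would spread into the furan ring as C7-S6 lengthened. The forecaster judged that C2 offered no such help with only hydrogens on it. It reasoned that the oxygen was a poorer leaving partner in C2-O8. It concluded that C7-S6 should be further along than C2-O8 at the transition state. The forecaster reasoned that C7-S6 was a long bond to begin with, so it would stretch to the greater distance of the two. The barrier was expected to reflect the ease of sultine fragmentation and the conjugation offered by the furan ring.

The reactant has a C7-S6 distance of 1.90 Å at the reactant end of the path and a C2-O8 distance of 1.43 Å. The saddle point is the endo one, and its reacting atoms form a ring of six atoms. This structure, with a single imaginary frequency of 415i cm-1, shows 2.41 Å for C7-S6 and 1.89 Å for C2-O8 at the transition state. At the sulfur end, the forecast of 2.55 Å for C7-S6 came out 0.14 Å too long, which counts as a hit. The forecast of 2.05 Å for C2-O8 came out 0.16 Å too long.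

How far has each bond travelled? The bond order of C2-O8 at the transition state, 0.46, is larger than that of C7-S6, 0.32. C7-S6 has covered 61% of the way to its product bond order at the transition state, and C2-O8 has covered 52% of the way to its product bond order. The blind forecast that C7-S6 would be further along than C2-O8 at the transition state has the numbers leaning in its favour: they put C7-S6 ahead, though not by enough on every measure for a firm call. Along the carbon chain the saddle point has a bond order of 1.32 for C7-C4 at the transition state, a bond order of 1.35 for C5-C2 and a bond order of 1.50 for C4-C5. Between the sulfur and its ring oxygen stands a bond order of 1.09 for O8-S6. The two breaking bonds have made 56% of their change in bond order on average. The path runs in one stage, and the saddle point is central.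

How high is the climb to this structure? Energies are given in free energy (low modes after Grimme, 1 atm) at ωB97M-V/def2-TZVP//B3LYP-D3(BJ)/def2-SVP in the gas phase, unless something else is named, and a barrier is counted from the minimum at the reactant end of the path. With the saddle point and the minima on both sides kept as optimised at B3LYP-D3(BJ)/def2-SVP, the barrier in free energy (low modes after Grimme, 1 atm) above the minimum at the reactant end of the path in the gas phase comes to 19.3 kcal/mol at B3LYP-D3(BJ)/def2-SVP, 19.5 kcal/mol at B3LYP/6-31G(d), 28.8 kcal/mol at M06-2X/6-31G(d), 26.1 kcal/mol at ωB97X-D/6-311+G(d,p) and 26.1 kcal/mol at ωB97M-V/def2-TZVP. The blind forecast of 25.0 kcal/mol for the barrier in free energy (low modes after Grimme, 1 atm) above the minimum at the reactant end of the path at ωB97M-V/def2-TZVP//B3LYP-D3(BJ)/def2-SVP in the gas phase came out 1.1 kcal/mol too low, which counts as a hit.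

Does a continuum medium move the barrier? Going from the gas phase to the SMD (solvation model based on density) continuum model of acetonitrile at B3LYP-D3(BJ)/def2-SVP, in electronic energy, moves the barrier, counted from the reactant at its lowest located minimum, by 0.2 kcal/mol, which counts as about the same. The path closes with a 2.1 kcal/mol reaction energy in free energy (low modes after Grimme, 1 atm) between the minima at the two ends of the path at ωB97M-V/def2-TZVP//B3LYP-D3(BJ)/def2-SVP in the gas phase.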